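`[c:8]1([NH:5][C:4]([c:7]2[n:1]cccc2)=[O:6])[cH:2]cc(cc1[N+](=O)[O-])OCC`

We begin on the board with a pyridine ring and a benzene ring, joined through an amide link. C7 of the pyridine, bonded to N1, carries the carbonyl carbon C4, and N5 of the amide sits on C8 of the benzene ring. That benzene ring also bears a nitro group beside C8 and an ethoxy group opposite C8. We write the whole molecule out: `[c:8]1([NH:5][C:4]([c:7]2[n:1]cccc2)=[O:6])[cH:2]cc(cc1[N+](=O)[O-])OCC`. The moving part is C4-N5, with H5 riding on N5 as it swings. The step is a rotation about the bond from carbon to nitrogen of an N-aryl amide. We take every value below from a single calculation. The neural network potential OrbMol v2 supplied the coordinates and energies.

The forecaster saw the structures, the kind of step and a remark on the starting form, and no number. It reasoned that the start was the unusual arrangement of a secondary amide, with H5 beside O6 and the aryl ring pressed against the pyridine ring, both twisted out of plane at a cost in conjugation and without any internal hydrogen bond. It judged the end to be the normal arrangement, with C8 beside O6 and H5 free to bond to N1 and to an oxygen of the ortho nitro group in a bifurcated contact, while the ring lay flat and the hydrogen on C2 touched O6 weakly. Those contacts, unscreened in the gas phase, convinced it that the end lay well below the start, far beyond the simple preference for the normal form. It thought the nitro-bearing ring drew the nitrogen lone pair away from the carbonyl and eased the turn, while the electron-poor pyridine acyl group stiffened it a little, and it reckoned that a start already raised and lacking the contacts faced only a short climb. At the saddle point it pictured N5 as pyramidal, its lone pair out of line with the carbonyl, and C4-N5 stretched as it lost its partial double bond.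

We now read the calculation, energies first. Numbers mean gas-phase electronic energy, measured from the first minimum. The path crests at a saddle point 9.1 kcal/mol above the start, and the profile also carries a barrier of 17.7 kcal/mol for the way back. One initial conformer underlies the barrier. We set the forecast beside that number. On the barrier the forecaster gave 11.5 kcal/mol, which is 2.4 kcal/mol too high. Then we compare the minima. The second minimum sits 8.6 kcal/mol below the first. The guess for end minus start, -11.0 kcal/mol, lay 2.4 kcal/mol too low.

Next we follow the atoms around the axis. H5 and C8 trade places: H5 is on the side of O6 before the turn, C8 after the turn. We track the turn through its torsions. The dihedral angle O6-C4-N5-H5 reads 112° at the saddle point, against about 15° before the turn and about 180° after the turn. The torsion angle O6-C4-N5-C8 goes from about -165° before the turn to -120° in the transition state and to about 0° after the turn. At the saddle point H5 and C8 straddle the carbonyl plane and lean away from O6. What happens to the axis itself? At the transition state C4-N5 comes to 1.44 Å; it is 1.37 Å before the turn and 1.36 Å after the turn. The guess of 1.43 Å for the axis at the transition state ended up 0.01 Å too short. And the nitrogen? The sum of the three bond angles at N5 reads about 335° in the transition structure, against 360° before the turn and 360° after the turn. C4-C7 keeps the value 1.51 Å from start to end. C8-N5 turns as well on the way. Before the turn the twist about C8-N5 (zero when flat) is about 45°, at the transition state about 60°, after the turn about 10°. Where does the amide hydrogen end up? H5···N1 measures 2.7 Å in the transition structure, against 3.8 Å before the turn and 2.1 Å after the turn. We note where the numbers come from. OrbMol v2 aims to copy ωB97M-V with def2-TZVPD. We also mark one path left open on the board. Just one of the two paths over the top was computed.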